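Look first at what is drawn. The nitrile sulfide `[S-][N+]#Cc1ccccc1` is the same in both reactions, and its partner is a terminal alkyne: `C#CCOC` for the methoxymethyl member and `C#CC1CC1` for the cyclopropyl member. With labels, the methoxymethyl reaction reads `c1ccc([C:7]#[N+:9][S-:6])cc1.COC[C:1]#[CH:3]>>COC[c:1]1[s:6][n:9][c:7](-c2ccccc2)[cH:3]1`. C7 carries the phenyl ring and is bonded to N9, which is bonded to S6. C3 is the alkyne end that carries hydrogen. C7-C3 forms at that end, and S6-C1 forms at the other. The product `COCc1cc(-c2ccccc2)ns1` holds a five-membered ring with sulfur and nitrogen side by side.

The one change is the group on C1, an atom that gains a bond. In the methoxymethyl group a saturated carbon stands between C1 and the oxygen. In the cyclopropyl group a ring carbon is bonded straight to C1.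

The forecaster reasoned that a nitrile sulfide was an electron-rich dipole, so that electron-poor alkynes should react more readily. It reasoned that the cyclopropyl ring would push electron density into the triple bond and raise the alkyne's empty orbital. The forecaster thought the free cyclopropyl alkyne would also give up some conjugative stabilization on the way to the transition state. The forecaster expected the oxygen of the methoxymethyl group to pull electron density through the saturated carbon and lower the alkyne's empty orbital. The forecaster concluded that the methoxymethyl member would have the lower barrier and that the cyclopropyl member would lie above it by a stated gap.

The setting, unless another is named: electronic energy, ωB97M-V/def2-TZVP//B3LYP-D3(BJ)/def2-SVP, the gas phase, with a barrier measured from the separated molecules. On the order of the two members, the blind forecast that the methoxymethyl member would have the lower barrier holds: the barrier in electronic energy above the separated molecules at ωB97M-V/def2-TZVP//B3LYP-D3(BJ)/def2-SVP in the gas phase for the methoxymethyl member, 9.3 kcal/mol, is lower than that for the cyclopropyl member, 11.7 kcal/mol. Then the size of the gap. The blind forecast of 1.5 kcal/mol for the gap by which the methoxymethyl member would lie below the other, both barriers taken in electronic energy above the separated molecules at ωB97M-V/def2-TZVP//B3LYP-D3(BJ)/def2-SVP in the gas phase, came out 0.9 kcal/mol too small, which counts as a hit. In the calculation, the barrier in electronic energy above the separated molecules at ωB97M-V/def2-TZVP//B3LYP-D3(BJ)/def2-SVP in the gas phase of the cyclopropyl member lies 2.4 kcal/mol above that of the methoxymethyl member. Beside that stands a second pair of barriers: the barrier in electronic energy above the separated molecules at B3LYP-D3(BJ)/def2-SVP in the gas phase for the methoxymethyl member, 5.3 kcal/mol, is lower than that for the cyclopropyl member, 7.4 kcal/mol.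

Now the two transition states. Charges are IAO charges and bond orders are Wiberg bond orders in the IAO basis, at B3LYP-D3(BJ)/def2-SVP. The transition state is early in both members. The varied group sits on C1. The bond to ask about next is S6-C1, the one that closes onto that carbon. For this bond, S6-C1 at the transition state of the cyclopropyl member, 2.86 Å, is longer than that bond at the transition state of the methoxymethyl member, 2.79 Å. Turning to C7-C3 and the other reacting atoms at the far end of the alkyne and the dipole, the two members are about the same in the C7-C3 distance, the charge on C7, the charge on S6 and the charge on C3, all at the transition state. For C1 itself, the charge on C1 at the transition state of the cyclopropyl member, 0.00 e, is more positive than that at the transition state of the methoxymethyl member, -0.03 e.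

The step ends at the ring product, and the reaction energy in electronic energy between the separate, relaxed molecules of the two sides at ωB97M-V/def2-TZVP//B3LYP-D3(BJ)/def2-SVP in the gas phase for the cyclopropyl member, -86.1 kcal/mol, is higher than that for the methoxymethyl member, -87.4 kcal/mol.

And the S6-C1 distance at the transition state: how does it sit with the barrier in this pair?

In this pair the lower barrier in electronic energy above the separated molecules at ωB97M-V/def2-TZVP//B3LYP-D3(BJ)/def2-SVP in the gas phase goes with the shorter S6-C1 distance at the transition state.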